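Question: for the cycloaddition `N#C[C:6]#[N+:2][O-:5].COC(=O)[C:7](Cl)=[CH2:8]>>COC(=O)[C@@:7]1(Cl)[C:6](C#N)=[N:2][O:5][CH2:8]1`, how high is the barrier at the level of the geometry, and what do the other levels give on the same structures?

Answer. Start with the groups on the reacting atoms. In `N#C[C:6]#[N+:2][O-:5]` the carbon C6 carries a cyano group and is triply bonded to N2, which bears a formal positive charge; O5, with a formal negative charge, sits on N2. In `COC(=O)[C:7](Cl)=[CH2:8]` the alkene carbon C7 carries both a chlorine atom and a methyl ester group, while C8 is an unsubstituted methylene end. The product `COC(=O)[C@@:7]1(Cl)[C:6](C#N)=[N:2][O:5][CH2:8]1` shows how the two molecules join. C6-C7 forms and O5-C8 forms, so a ring closes. C6-N2 drops to a double bond and C7-C8 drops to a single bond. The substituted carbon of each molecule is thus linked to the substituted carbon of the other, and C7 ends up as a centre with four different neighbours: chlorine, the ester group, C6 and C8. At the saddle point the reacting atoms form a ring of five atoms, with the ester carbonyl group s-cis to the reacting C7-C8 double bond.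

What does it cost to reach that saddle point, and what is the energy of the ring set against the starting molecules? A convention comes before any value: what follows is electronic energy at B3LYP-D3(BJ)/def2-SVP in the gas phase wherever nothing else is named, with each barrier counted from the separated molecules. The optimised structures yield a barrier of 10.7 kcal/mol in electronic energy above the separated molecules at B3LYP-D3(BJ)/def2-SVP in the gas phase. For the whole step they yield a reaction energy of -38.1 kcal/mol in electronic energy between the separate, relaxed molecules of the two sides at B3LYP-D3(BJ)/def2-SVP in the gas phase.

How do these values differ when the other levels are applied as single points to the same set of optimised structures? Take them by name, beginning with the geometry's own functional in the triple-zeta basis. The single points there return a barrier of 13.3 kcal/mol in electronic energy above the separated molecules at B3LYP-D3(BJ)/def2-TZVP//B3LYP-D3(BJ)/def2-SVP in the gas phase. As for the shift, set against B3LYP-D3(BJ)/def2-SVP, B3LYP-D3(BJ)/def2-TZVP//B3LYP-D3(BJ)/def2-SVP raises the barrier, counted from the separated molecules, by 2.6 kcal/mol, both in electronic energy in the gas phase. The step as a whole has a reaction energy of -34.1 kcal/mol in electronic energy between the separate, relaxed molecules of the two sides at B3LYP-D3(BJ)/def2-TZVP//B3LYP-D3(BJ)/def2-SVP in the gas phase.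

The next name brings a barrier of 14.1 kcal/mol in electronic energy above the separated molecules at M06-2X/6-31G(d)//B3LYP-D3(BJ)/def2-SVP in the gas phase. Here, set against B3LYP-D3(BJ)/def2-SVP, M06-2X/6-31G(d)//B3LYP-D3(BJ)/def2-SVP raises the barrier, counted from the separated molecules, by 3.4 kcal/mol, both in electronic energy in the gas phase. The ring closure comes with a reaction energy of -48.5 kcal/mol in electronic energy between the separate, relaxed molecules of the two sides at M06-2X/6-31G(d)//B3LYP-D3(BJ)/def2-SVP in the gas phase.

Two levels remain. One of them has a barrier of 14.9 kcal/mol in electronic energy above the separated molecules at ωB97X-D/def2-SVP//B3LYP-D3(BJ)/def2-SVP in the gas phase. For it, set against B3LYP-D3(BJ)/def2-SVP, ωB97X-D/def2-SVP//B3LYP-D3(BJ)/def2-SVP raises the barrier, counted from the separated molecules, by 4.3 kcal/mol, both in electronic energy in the gas phase. Its value for the step is a reaction energy of -44.9 kcal/mol in electronic energy between the separate, relaxed molecules of the two sides at ωB97X-D/def2-SVP//B3LYP-D3(BJ)/def2-SVP in the gas phase. The other has a barrier of 14.3 kcal/mol in electronic energy above the separated molecules at ωB97M-V/def2-TZVP//B3LYP-D3(BJ)/def2-SVP in the gas phase. In this case, set against B3LYP-D3(BJ)/def2-SVP, ωB97M-V/def2-TZVP//B3LYP-D3(BJ)/def2-SVP raises the barrier, counted from the separated molecules, by 3.6 kcal/mol, both in electronic energy in the gas phase. The answer closes with a reaction energy of -46.7 kcal/mol in electronic energy between the separate, relaxed molecules of the two sides at ωB97M-V/def2-TZVP//B3LYP-D3(BJ)/def2-SVP in the gas phase.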